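In `CC(C)C[c:9]1[n:6][n:4][cH:5][n:11][n:3]1`, a ring of six atoms holds two carbons and four nitrogens. C9 carries an isobutyl group and C5 carries a hydrogen, and the two carbons stand opposite each other in the ring. In `C[C:7]#[CH:2]`, C7 carries a methyl group and C2, the terminal carbon of the triple bond, carries a hydrogen. The reaction as drawn is `CC(C)C[c:9]1[n:6][n:4][cH:5][n:11][n:3]1.C[C:7]#[CH:2]>>CC(C)C[C@@:9]12[N:6]=[N:4][C@@H:5]([N:11]=[N:3]1)[C:7](C)=[CH:2]2`. The step drawn here, read from left to right, is a Diels-Alder reaction of an azine with an alkyne.

Two bonds form: C9-C2 joins the isobutyl-bearing ring carbon to the hydrogen-bearing alkyne carbon, and C5-C7 joins the hydrogen-bearing ring carbon to the methyl-bearing alkyne carbon. In the drawn product, C9 and C5 are linked by three bridges of two atoms each. N6 and N4 form one bridge, N3 and N11 the second, and C2 and C7 the third. N3-N11 and N6-N4 are drawn as double bonds there, and C2-C7, a triple bond in the reactant, is drawn as a double bond.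

The saddle point and the minima on both sides were optimised at B3LYP-D3(BJ)/def2-SVP. For the energies that come, unless something else is named, an energy here is an electronic energy at B3LYP-D3(BJ)/def2-SVP in the gas phase and a barrier is counted from the separated molecules. Three further levels enter as single points on these geometries: M06-2X/6-31G(d), M06-2X/6-311+G(d,p) and PBE0-D3(BJ)/def2-TZVP. How far does the barrier differ from level to level, and how high is it at each one?

The shifts come first, beginning with the level whose name carries the double-zeta Pople basis set. With B3LYP-D3(BJ)/def2-SVP as the reference, M06-2X/6-31G(d)//B3LYP-D3(BJ)/def2-SVP moves the barrier, counted from the separated molecules, by no more than 0.5 kcal/mol, in electronic energy in the gas phase: the two values count as about the same. The second single point comes next. With B3LYP-D3(BJ)/def2-SVP as the reference, M06-2X/6-311+G(d,p)//B3LYP-D3(BJ)/def2-SVP gives a barrier, counted from the separated molecules, that is 2.3 kcal/mol higher, in electronic energy in the gas phase. The third single point then follows. With B3LYP-D3(BJ)/def2-SVP as the reference, PBE0-D3(BJ)/def2-TZVP//B3LYP-D3(BJ)/def2-SVP moves the barrier, counted from the separated molecules, by no more than 0.8 kcal/mol, in electronic energy in the gas phase: the two values count as about the same.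

Now the barriers themselves, starting from the reference. The calculation gives a barrier of 14.1 kcal/mol at B3LYP-D3(BJ)/def2-SVP in the gas phase, in electronic energy, above the separated molecules. Taking the levels in the same order, the first single point yields a barrier of 14.6 kcal/mol at M06-2X/6-31G(d)//B3LYP-D3(BJ)/def2-SVP in the gas phase, in electronic energy, above the separated molecules. The second single point comes to a barrier of 16.4 kcal/mol at M06-2X/6-311+G(d,p)//B3LYP-D3(BJ)/def2-SVP in the gas phase, in electronic energy, above the separated molecules. The third stands at a barrier of 13.3 kcal/mol at PBE0-D3(BJ)/def2-TZVP//B3LYP-D3(BJ)/def2-SVP in the gas phase, in electronic energy, above the separated molecules.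

What separates the two ends of the step, the separate reactants and the bridged product? The reference value is a reaction energy of -38.2 kcal/mol at B3LYP-D3(BJ)/def2-SVP in the gas phase, in electronic energy, between the separate, relaxed molecules of the two sides. The first single point gives a reaction energy of -41.2 kcal/mol at M06-2X/6-31G(d)//B3LYP-D3(BJ)/def2-SVP in the gas phase, in electronic energy, between the separate, relaxed molecules of the two sides. The second provides a reaction energy of -36.8 kcal/mol at M06-2X/6-311+G(d,p)//B3LYP-D3(BJ)/def2-SVP in the gas phase, in electronic energy, between the separate, relaxed molecules of the two sides. The third closes the series with a reaction energy of -42.9 kcal/mol at PBE0-D3(BJ)/def2-TZVP//B3LYP-D3(BJ)/def2-SVP in the gas phase, in electronic energy, between the separate, relaxed molecules of the two sides.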